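Take the ring of five reacting atoms at the transition state of this reaction: `C/[N:9]=[N+:3](/C)[O-:4].CO[CH:7]=[CH2:6]>>CO[C@H:7]1[O:4][N:3](C)[N:9](C)[CH2:6]1`. The ring runs through N9, N3, O4, C7 and C6, and the transition state is exo. What does each molecule bring to it? In `C/[N:9]=[N+:3](/C)[O-:4]`, N9 carries a methyl group and a double bond to N3. N3 carries the other methyl group and a formal plus charge, and it is also bonded to O4, which has a formal minus charge. That gives a chain of three atoms, O4, N3 and N9, with a reactive end at each side. In `CO[CH:7]=[CH2:6]`, C7 carries one hydrogen and a methoxy group, and C6 is the methylene end of the double bond. That gives two atoms to bridge the ends of the chain.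

Which end goes to which? In `CO[C@H:7]1[O:4][N:3](C)[N:9](C)[CH2:6]1`, O4 is bonded to C7 and N9 is bonded to C6. So N9-C6 and O4-C7 are the new bonds, and they form in the same step. N9-N3 drops to a single bond, and C6-C7 drops to a single bond. No bond breaks outright, so the chain O4, N3, N9 stays connected in the product, now closed by C7 and C6.

A look at each atom in the product helps. C7 has two oxygens on it, the methoxy oxygen and O4, along with C6 and its one hydrogen, and it is a stereocentre as drawn. C6 is a methylene between C7 and N9. N9 and N3 each still carry their methyl groups. No hydrogen moves: C7 has one and C6 has two on both sides of the arrow. Nothing leaves either, as every atom of the two molecules ends up in the product, which is drawn with no formal charges.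

Energies are electronic, at B3LYP-D3(BJ)/def2-SVP; the barrier is counted from the complex of the two partners; each number in a solvent rests on single points at the gas-phase geometries and is set against the gas phase; 0.5 kcal/mol or less counts as about the same. The calculation gives this step a barrier of 27.0 kcal/mol in the gas phase. For acetonitrile, the conductor-like model raises the barrier by 0.6 kcal/mol; SMD raises it by 0.3 kcal/mol: the second counts as about the same as in the gas phase. For toluene, the conductor-like model raises the barrier by 0.3 kcal/mol; SMD raises it by 0.1 kcal/mol: both count as about the same as in the gas phase. In the conductor-like model the barrier comes out about the same in acetonitrile and in toluene: 0.3 kcal/mol apart. The charges are IAO charges. The labelled atoms are N9, N3 and O4 of the nitrogen compound and C7 and C6 of the methoxy compound: N9-C6 and O4-C7 form there, N9-N3 and C6-C7 drop to single bonds, and the formal charges on N3 and O4 are gone in the product as drawn. At the transition state the labelled atoms bear 0.30 e less charge, signs aside, than at the reactant end of the path. Take 100 steps computed alike whose labelled atoms bear over 0.10 e less charge, signs aside, at the transition state: acetonitrile in the conductor-like model lowers the barrier in 31 of them, leaves it about the same in 36 and raises it in 33; this step is among the 33 with the higher barrier; in SMD acetonitrile leaves this step's barrier about the same.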